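`[c:8]1(-[c:6]2[s:1]c(c(C(=O)c3ccc(cc3)Cl)[c:5]2[CH2:4]C(C)(C)C)N)[c:9]([CH3:7])no[c:3]1[CH3:2]`

The molecule carries a thiophene ring and an isoxazole ring, and a single bond from C6 of the thiophene to C8 of the isoxazole joins them, while a chlorophenyl ring hangs from the thiophene through a ketone carbonyl. The structure is `[c:8]1(-[c:6]2[s:1]c(c(C(=O)c3ccc(cc3)Cl)[c:5]2[CH2:4]C(C)(C)C)N)[c:9]([CH3:7])no[c:3]1[CH3:2]`. Around the thiophene, S1 is bonded to C6 and to the carbon bearing the amino group; the next carbon bears the ketone, and C5, which lies between that carbon and C6, bears a neopentyl group. In the isoxazole, C3 is bonded to the ring oxygen, C9 is bonded to the ring nitrogen, and the oxygen and nitrogen are bonded to each other. No bond forms or breaks, start and end are drawn alike, and the moving part is C8-C6. The step is the passage of two joined aromatic rings through a common plane. Next to the axis, C3 bears a methyl group, C9 bears a methyl group, S1 is bare and C5 bears a methylene carbon. Going through the plane brings C9 past S1 and C3 past C5. Energies and coordinates were produced by the neural network potential OrbMol v2.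

The forecaster read the system as a biaryl substituted at all but one flanking position, while noting that the exocyclic angles of such small rings splay outward and leave the groups further apart than on benzene rings. The forecaster judged that the rings began far from coplanar, as the link between the electron-rich aminothiophene and the isoxazole pulled only weakly toward flattening while the methyl on C3 pushed against the methylene on C5. The tert-butyl group was pictured swung out of the thiophene plane and away from the isoxazole. In the flat form, the worst contact was taken to be that same methyl against that methylene, which could not retreat easily, as the aroyl group on the neighbouring carbon buttressed it and the tert-butyl group had to stay clear. The other side, with the methyl on C9 against S1, seemed milder, for sulfur, though large, has long bonds and an open geometry that leave room. Splaying of bond angles and some out-of-plane bending were thought likely to relieve part of the cost, and regained conjugation to repay a little more. The forecaster therefore committed to a moderate barrier, well below that of a comparable biaryl built from benzene rings.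

The calculation now answers the forecast, taking geometry first and energy second. The potential aims to copy ωB97M-V in def2-TZVPD. The twist about C8-C6 passes from about 65° before the turn to 11° at the saddle and to about 60° after the turn. The guess of 72° for the twist at the start was about 7° too wide. The torsion C9-C8-C6-C5 measures 168° at the saddle point. Before the turn C8-C6 is 1.46 Å, at the saddle point 1.48 Å, after the turn 1.46 Å. The angle C8-C6-S1 reads 116° in the transition structure, against 119° before the turn and 119° after the turn. The contacts at the two flanks come next. At the saddle point, where C9 meets S1, H7···S1 is down to 2.71 Å. Where C3 passes C5, H2···H4 closes to 2.02 Å in the transition state. The scale is gas-phase electronic energy, from the first minimum. The turn takes a climb of 13.6 kcal/mol to the saddle point. The barrier is that of one starting conformer. End minus start comes to 0.2 kcal/mol, and the two count as level. The guess for the barrier, 14.0 kcal/mol, turned out 0.4 kcal/mol too high. Only this passage was computed, not the one that brings C9 past C5.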